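Notes on the step that takes `[CH2:6]=[C:1](CC)[CH2:3][C:4](C)(N)[NH2:7]` to `[H]/N=C(/C)N` and `C=C(C)CC`.

Start with what sits where. C4 carries a methyl group and two amino groups, and one of those is N7 with its hydrogen H7. C4 is joined through the methylene C3 to the alkene carbon C1. C1 also bears an ethyl group and is double-bonded to the methylene end C6. From the drawings: C6-H7 forms, N7-H7 breaks and C4-C3 breaks. C4-N7 rises to a double bond, C1-C3 rises to a double bond, and C6-C1 drops to a single bond. The methyl group and the second amino group stay on C4, and the ethyl group stays on C1. One fragment therefore holds C4 and both nitrogens, and the other is the alkene, which now ends in a methyl group at C6. At the transition state the reacting atoms H7, N7, C4, C3, C1 and C6 form a ring of six atoms.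

What could be guessed from the structures alone? The forecaster expected a single saddle point with no intermediate and thus a path in one stage. The forecaster reasoned that the second amino group and the methyl on C4 would stabilize the developing double bond to N7. It argued that breaking a carbon-carbon single bond would still be expensive, and it judged the barrier from those two thoughts. The forecaster thought the hydrogen transfer would be the cheaper motion. It reasoned that the polar N7-H7 bond would stretch easily toward C6, and it concluded that C6-H7 would form ahead of the C4-C3 cleavage. The forecaster reasoned that the fragmentation would be modestly uphill, and it concluded that the transition state would sit roughly midway.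

Bookkeeping for later me: energies are given in electronic energy at B3LYP-D3(BJ)/def2-SVP in the gas phase, unless something else is named, and a barrier is counted from the minimum at the reactant end of the path, and bond orders are Wiberg bond orders in the IAO basis.

Now walk the path, keeping an eye on three distances: C6-H7, N7-H7 and C4-C3. At 3% of the stretch of the path in which the bonds change the electronic energy at B3LYP-D3(BJ)/def2-SVP in the gas phase is 11.5 kcal/mol above the minimum at the reactant end of the path, with C6-H7 at 2.16 Å (bond order 0.03), N7-H7 at 1.02 Å (0.89), C4-C3 at 1.79 Å (0.82).

Where on the stretch does the saddle point lie? The transition state comes at 61% of the stretch of the path in which the bonds change. The blind forecast that the transition state would be central holds: judged by how far the bond changes have come, the transition state is central. How do the three bonds stand at that point? At 61% of the stretch of the path in which the bonds change the electronic energy at B3LYP-D3(BJ)/def2-SVP in the gas phase is 34.3 kcal/mol above the minimum at the reactant end of the path, with C6-H7 at 1.56 Å (bond order 0.30), N7-H7 at 1.19 Å (0.59), C4-C3 at 2.46 Å (0.25).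

Height next. The calculation gives a 34.3 kcal/mol barrier in electronic energy above the minimum at the reactant end of the path at B3LYP-D3(BJ)/def2-SVP in the gas phase. Beside it stands a 44.6 kcal/mol barrier in electronic energy above the minimum at the reactant end of the path at ωB97M-V/def2-TZVP//B3LYP-D3(BJ)/def2-SVP in the gas phase. The blind forecast of 33.0 kcal/mol for the barrier in electronic energy above the minimum at the reactant end of the path at B3LYP-D3(BJ)/def2-SVP in the gas phase lies 1.3 kcal/mol under the calculated value and counts as a hit.

Past the saddle point, the thing to watch is H7 and its two partners, N7 and C6, with the carbon-carbon distance at C4 kept in view. At 75% of the stretch of the path in which the bonds change the electronic energy at B3LYP-D3(BJ)/def2-SVP in the gas phase is 22.2 kcal/mol above the minimum at the reactant end of the path, with C6-H7 at 1.15 Å (bond order 0.74), N7-H7 at 1.58 Å (0.17), C4-C3 at 2.52 Å (0.08). At 75% of that stretch the path is not yet at its end: the energy there lies 24.6 kcal/mol above the minimum at the product end of the path. The step has a reaction energy of -2.4 kcal/mol in electronic energy between the minima at the two ends of the path at B3LYP-D3(BJ)/def2-SVP in the gas phase.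

Do the bonds change together or one after the other? The blind forecast that the path would run in one stage holds: along the path the bonds change in one stage. On the sequence, the forecast that C6-H7 would change before C4-C3 along the path does not hold: along the path C6-H7 lags behind C4-C3. Now the three bonds one at a time, each with its own mark on the stretch. C4-C3 is half changed at 42% of the stretch of the path in which the bonds change. C6-H7 is half changed at 66% of that stretch. N7-H7 is half changed at 65% of that stretch. Back at the saddle point, compare the carbon-carbon cleavage with the new bond to H7: at the transition state, C6-H7 is less advanced than C4-C3. For the two bonds that share H7, N7-H7 and C6-H7 are about equally far along at the transition state. The last pair to compare is the carbon-carbon cleavage and the bond that H7 leaves: along the path C4-C3 changes before N7-H7.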